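`O=[c:6]1[o:2][c:3](-c2ccccc2Cl)[n:1][s:5]1>>O=[C:6]=[O:2].Clc1ccccc1[C:3]#[N+:1][S-:5]`

`O=[c:6]1[o:2][c:3](-c2ccncc2)[n:1][s:5]1>>O=[C:6]=[O:2].c1cc([C:3]#[N+:1][S-:5])ccn1`

Read from left to right, both reactions drawn here are of one class: each is a loss of carbon dioxide from a 1,3,4-oxathiazol-2-one to a nitrile sulfide.

What stays the same in both reactions is the five-membered ring and everything that happens to it. The ring runs C6, O2, C3, N1, S5 and back to C6, and C6 also carries a carbonyl oxygen outside the ring. In the 2-chlorophenyl member and the 4-pyridyl member alike, two ring bonds break, C3-O2 and S5-C6, and no bond forms between atoms that were apart. The ring opens at these two places into two fragments. C6-O2 rises to a double bond, and with the carbonyl oxygen still on C6 this fragment is carbon dioxide. N1 stays bonded to both C3 and S5: the second product is drawn as an open chain with a triple bond C3-N1, a positive formal charge on N1 and a negative one on S5. The one group that is changed sits on C3, an atom that loses a bond. In the 2-chlorophenyl member it is a benzene ring bonded to C3, with chlorine on the ring carbon next to the point of attachment. In the 4-pyridyl member it is a pyridine ring bonded to C3 through the carbon opposite its ring nitrogen. Each group stays on C3 in the nitrile sulfide.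

For either member a barrier is the height above the reactant at its lowest located minimum; all barriers here are electronic energies from one level, B3LYP-D3(BJ)/def2-SVP; the geometries come from the gas phase for both media; gaps of 1.0 kcal/mol or less are left uncalled.

The 2-chlorophenyl member comes to a barrier of 31.0 kcal/mol in the gas phase, the 4-pyridyl member to one of 34.8 kcal/mol; the 2-chlorophenyl member's is the lower by 3.8 kcal/mol.

In a conductor-like polarizable continuum model of acetonitrile one finds a barrier of 30.4 kcal/mol for the 2-chlorophenyl member and of 34.3 kcal/mol for the 4-pyridyl member: the two lie 3.9 kcal/mol apart, and the 2-chlorophenyl member has the lower barrier.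

The 2-chlorophenyl member's barrier moves by -0.6 kcal/mol from the gas phase to the conductor-like model of acetonitrile, the 4-pyridyl member's by -0.5 kcal/mol; taken as the 4-pyridyl member's barrier less the 2-chlorophenyl member's, the gap is +3.8 kcal/mol in the gas phase and +3.9 kcal/mol in the conductor-like model of acetonitrile, a move of 0.1 kcal/mol.

With 189 pairs of 157 reactions of this class counted, the median size of a barrier's move is 1.1 kcal/mol, that of a gap's move 0.5 kcal/mol; 1.3 kcal/mol or less is the move of eight gaps in ten; of the 73 pairs whose gap is called in the gas phase, the order in the conductor-like model of acetonitrile is the same in 51, the reverse in none and too close to call in 22; this pair is among those counted.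

For a further pair of this class, the gap in the conductor-like model of acetonitrile is estimated as the gap in the gas phase, plus or minus 1.3 kcal/mol in eight cases of ten; a single barrier is another matter: its median move, 1.1 kcal/mol, is at least twice the gap's, 0.5 kcal/mol; none of these numbers says how accurate the continuum model is.

With 0.1 kcal/mol, the move of this pair's gap lies within the allowance of 1.3 kcal/mol; the 2-chlorophenyl member has the lower barrier in the gas phase and in the conductor-like model of acetonitrile alike: the order holds.

How often such an estimate holds was counted on some computed cases of the class; for further cases it may hold less often.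

B3LYP-D3(BJ)/def2-SVP puts the gas-phase barriers too low: on the same geometries ωB97M-V/def2-TZVP gives 38.3 kcal/mol for the 2-chlorophenyl member and 43.1 kcal/mol for the 4-pyridyl member.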